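`COC(=O)O[C:7](=[CH2:2])[CH2:3][O:8][C:6]#[N:9]>>COC(=O)O[C:7]([CH2:2][N:9]=[C:6]=[O:8])=[CH2:3]`

`CC(C)(C)[C:7](=[CH2:2])[CH2:3][O:8][C:6]#[N:9]>>CC(C)(C)[C:7]([CH2:2][N:9]=[C:6]=[O:8])=[CH2:3]`

The two reactions drawn here belong to one class: read from left to right, each is a [3,3]-sigmatropic rearrangement of an allylic cyanate or thiocyanate to an isocyanate or isothiocyanate.

The methoxycarbonyloxy member and the tert-butyl member share one reacting skeleton. In each, the methylene carbon C2 is double-bonded to C7, C7 is singly bonded to the methylene carbon C3, and C3 carries the cyanate group: O8 is bonded to C6, and C6 is triple-bonded to N9. The reacting atoms C2, C7, C3, O8, C6 and N9 form a ring of six atoms at the transition state. In both reactions, the N9-C2 bond forms and the O8-C3 bond breaks. C3-C7 rises to a double bond and C7-C2 drops to a single bond. C6-O8 rises to a double bond, and the triple bond N9-C6 becomes a double bond. The one change between the reactions lies on C7. In the methoxycarbonyloxy member, C7 bears a methoxycarbonyloxy group, attached through an oxygen atom; in the tert-butyl member, it bears a tert-butyl group, attached through a quaternary carbon. C7 itself is at neither end of a forming or breaking bond: it stands next to C2 and next to C3. Each product is an allylic isocyanate, with N9 bonded to C2, C3 as a terminal methylene carbon, and the varied group still on C7.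

The zero of both barriers is the reactant at its lowest located minimum; the numbers compared are electronic energies at B3LYP-D3(BJ)/def2-SVP; no structure is optimised anew in the solvent model: the geometries are the gas-phase ones; a gap is called only where it is larger than 1.0 kcal/mol.

The methoxycarbonyloxy member comes to a barrier of 18.9 kcal/mol in the gas phase, the tert-butyl member to one of 14.9 kcal/mol: the two lie 4.0 kcal/mol apart, and the tert-butyl member has the lower barrier.

In a conductor-like polarizable continuum model of toluene, the methoxycarbonyloxy member has a barrier of 17.5 kcal/mol and the tert-butyl member one of 14.4 kcal/mol, a gap of 3.1 kcal/mol with the tert-butyl member as the lower.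

The barriers move by -1.4 kcal/mol for the methoxycarbonyloxy member and by -0.5 kcal/mol for the tert-butyl member between the gas phase and the conductor-like model of toluene; with its sign, as the tert-butyl member's barrier less the methoxycarbonyloxy member's, the gap reads -4.0 kcal/mol and then -3.1 kcal/mol: a move of 0.9 kcal/mol.

Among 212 counted pairs that 155 reactions of the class form, a single barrier moves by a median of 0.6 kcal/mol, the gap of a pair by a median of 0.4 kcal/mol, signs left aside; eight of ten gaps stay within 1.0 kcal/mol; taken over the 144 pairs whose gap is called in the gas phase: the same order in the conductor-like model of toluene in 140, the other order in none, too close to call in 4; this pair is one of those counted.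

For a further pair of this class, the gap in the conductor-like model of toluene is estimated as the gap in the gas phase, plus or minus 1.0 kcal/mol in eight cases of ten; a barrier by itself moves by 0.6 kcal/mol in the median, more than a gap (0.4 kcal/mol) but less than twice as far; what is counted is what the change of medium does to a pair's gap, not the error of the continuum model.

The gap of this pair moves by 0.9 kcal/mol, which lies within the 1.0 kcal/mol that covers eight cases of ten; the pair's order holds: the tert-butyl member has the lower barrier in the gas phase and in the conductor-like model of toluene.

How often such an estimate holds was counted on some computed cases of the class; for further cases it may hold less often.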